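What sits at the reacting atoms, straight from the drawing: `[CH2:3]=[S+:9][O-:5].CC(C)(C)C(=O)[CH:1]=[CH2:4]>>CC(C)(C)C(=O)[C@@H:1]1[O:5][S:9][CH2:3][CH2:4]1`. The step drawn here, read from left to right, is a 1,3-dipolar cycloaddition of a sulfine (a thiocarbonyl oxide) to an alkene. On the left, the sulfine is a three-atom chain: C3 is a methylene end with two hydrogens, doubly bonded to S9, which carries the formal positive charge, and S9 is singly bonded to O5, which carries the formal negative charge. The alkene partner is a ketone with a tert-butyl group on one side of its carbonyl and a vinyl group on the other. C1 is the alkene carbon that bears the carbonyl group and one hydrogen; C4 is the methylene end, with two hydrogens. On the right stands one molecule with a ring of five atoms: C1, O5, S9, C3 and C4, which makes one oxygen, one sulfur and three carbons. The new bonds are C3-C4 and O5-C1. C3-S9 drops to a single bond. C4-C1 drops to a single bond. The formal charges on S9 and O5 are gone from the drawing, and S9 is a neutral sulfur. C1 is drawn as a stereocentre with one defined configuration, and its substituent outside the ring is the carbonyl group with the tert-butyl group. The comparison is of electronic energies in the gas phase; both levels are run on one set of geometries, from B3LYP-D3(BJ)/def2-SVP; a reaction energy is the difference between the separate, relaxed molecules of the two sides. From B3LYP/def2-SVP to B3LYP-D3(BJ)/def2-SVP this step's reaction energy goes from -38.5 kcal/mol to -46.1 kcal/mol, a shift of -7.6 kcal/mol. Within the class, over 512 counted steps, the same change of level shifts the reaction energy by -9.6 kcal/mol in the median, by -11.6 kcal/mol to -7.4 kcal/mol in eight of ten; among those counted, this step lies inside that span. On a further step of the class, take 9.6 kcal/mol off the value at B3LYP/def2-SVP, and the result estimates its reaction energy at B3LYP-D3(BJ)/def2-SVP, usually to within 2.2 kcal/mol (how far the span above reaches from its median); what the margin covers is the shift's spread among the counted steps, not the error of either level. Applied to this step, the rule turns -38.5 kcal/mol into -48.1 kcal/mol (less 9.6 kcal/mol), against -46.1 kcal/mol at B3LYP-D3(BJ)/def2-SVP; 2.0 kcal/mol apart, inside the margin.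

How often such an estimate holds was counted on some computed cases of the class; for further cases it may hold less often.

The def2-SVP basis is too small for the bonds of oxidised sulfur. B3LYP-D3(BJ)/def2-SVP puts this step's reaction energy too low: on the same geometries ωB97M-V/def2-TZVP gives -35.9 kcal/mol.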